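`COC[CH2:8][CH2:3][N+:6](C)(C)[CH2-:9]`

Two methyl groups sit on the positively charged nitrogen N6, and C9, the methylene carbon on that same nitrogen, bears the formal negative charge. N6 also holds C3, and the neighbouring carbon C8 bears a methoxymethyl group and two hydrogens, one of them H8. The step as drawn is `COC[CH2:8][CH2:3][N+:6](C)(C)[CH2-:9]>>C[N:6](C)[CH3:9].COC[CH:8]=[CH2:3]`. The step drawn here, read from left to right, is an alpha',beta elimination of a free ammonium ylide over five centres, the ylide carbon taking the beta hydrogen, giving an alkene and a tertiary amine.

The left side is one molecule carrying both formal charges, an ammonium ylide whose three-carbon chain ends in a methyl ether, `[CH2-:9][N+:6](C)(C)[CH2:3][CH2:8]COC`. The right side is two molecules with no formal charges: trimethylamine, `C[N:6](C)[CH3:9]`, and allyl methyl ether, `[CH2:3]=[CH:8]COC`. The new bond on the product side is H8-C9, and it makes C9 the third methyl group of the amine. H8-C8 and C3-N6 are gone. C8-C3 rises to a double bond, with C3 as the methylene end of the alkene. N6 is a neutral amine nitrogen on the product side, and C9 carries no formal charge there.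

A single level serves throughout, B3LYP-D3(BJ)/def2-SVP in the gas phase, for geometries and harmonic frequencies too; the two reaction energies told here are taken between the separate, relaxed molecules of the two sides, as the product side's energy less the reactant side's; throughout this class one molecule becomes two; free energies are for ideal gases at 298.15 K, each species at 1 atm. This step has an electronic reaction energy of -38.5 kcal/mol; in free energy it stands at -53.4 kcal/mol: a correction of -14.9 kcal/mol. By itself the entropy term is -12.5 kcal/mol: each of the two products has translation and rotation of its own, where the one reactant had a single share; zero-point energy and thermal enthalpy make up the other -2.4 kcal/mol of the correction. Class aside, over 8,144 computed steps in which one molecule becomes two, none larger than 24 non-hydrogen atoms, the corrections centre on a median of -15.1 kcal/mol, with four in five between -17.1 kcal/mol and -13.3 kcal/mol; without a class to go by, the estimate is the electronic reaction energy less 15.1 kcal/mol, give or take 2.0 kcal/mol. That margin comes from the steps counted, most of which lose a small molecule, and does not hold for every class: many steps that split a molecule take off about 18 kcal/mol. -14.8 kcal/mol is the median correction of 34 counted steps of this one class; four in five of them lie from -15.4 kcal/mol to -14.6 kcal/mol; the step told here stands inside that range. Knowing the class sharpens the estimate: take 14.8 kcal/mol off the electronic reaction energy of a further step to reach the one in free energy, margin 0.6 kcal/mol (how far that range reaches from its median); both margins are on the correction between the two kinds of energy, neither on the level's own error. Here the rule by the count of molecules yields -53.6 kcal/mol and the calculation -53.4 kcal/mol: a gap of 0.2 kcal/mol, inside that rule's margin of 2.0 kcal/mol. Worked with the class's median, -38.5 kcal/mol less 14.8 kcal/mol comes to -53.3 kcal/mol, 0.1 kcal/mol from the computed -53.4 kcal/mol, inside the class's margin of 0.6 kcal/mol; of the two the class's rule lands nearer.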